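Draw the two starting materials, `N#CC[C@H:1]1[CH2:6][O:7][C:2]1=O` and `O=[C:2]1[O:7][CH2:6][C@H:1]1OC(F)(F)F`, and you see two lactones built on a four-membered ring. The ring is the common part: C1 carries the varied group, C2 is the carbonyl carbon, C6 is the ring methylene, and O7 links C6 back to C2. The one change sits directly on C1, and C1 is a reacting atom. In one member a cyanomethyl group hangs there, with a methylene between C1 and the cyano group. In the other a trifluoromethoxy group is attached to C1 through its oxygen.

Both lactones fall apart along the same lines: `N#CC[C@H:1]1[CH2:6][O:7][C:2]1=O>>N#CC[CH:1]=[CH2:6].O=[C:2]=[O:7]` and `O=[C:2]1[O:7][CH2:6][C@H:1]1OC(F)(F)F>>O=[C:2]=[O:7].FC(F)(F)O[CH:1]=[CH2:6]`. C1-C2 breaks and C6-O7 breaks. C1-C6 rises to a double bond, and O7-C2 rises to a double bond. Carbon dioxide leaves, and the alkene left behind is `C=CCC#N` in one case and `C=COC(F)(F)F` in the other.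

What does swapping the group on C1 do to the barrier? Does the swap show up at C1-C2, the bond on the substituted carbon, or at C6-O7 on the other side of the ring?

Take the energy question to begin with. Barriers are counted from the reactant at its lowest located minimum; unless something else is named they are given in electronic energy, in the gas phase, at ωB97M-V/def2-TZVP//B3LYP-D3(BJ)/def2-SVP. On the swap at C1, the calculation finds that from the trifluoromethoxy member to the cyanomethyl member the barrier in electronic energy above the reactant at its lowest located minimum at ωB97M-V/def2-TZVP//B3LYP-D3(BJ)/def2-SVP in the gas phase goes down by 3.3 kcal/mol, from 47.6 kcal/mol to 44.3 kcal/mol.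

Now to the transition states, bond by bond. To follow the bonds, note that bond orders are Wiberg bond orders in the IAO basis, at B3LYP-D3(BJ)/def2-SVP. Start with C1-C2, the bond on the carbon that carries the group: how long is it at each saddle point, and how far have the two breaking bonds come? Side by side, the two members are about the same in the C1-C2 distance, the mean share of their change in bond order that the two breaking bonds have made and the synchronicity, all at the transition state.

What about C6-O7, across the ring? The optimised structures show C6-O7 at 2.07 Å at the transition state of the cyanomethyl member, and C6-O7 at 2.04 Å at the transition state of the trifluoromethoxy member.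

Which of the two breaking bonds has come further in each member? At the transition state of the cyanomethyl member, C6-O7 is further along than C1-C2, and C6-O7 is further along than C1-C2 at the transition state of the trifluoromethoxy member. As for its place along the path, the transition state is central in both members.

Where does the step end? By the calculation, the reaction energy in electronic energy between the separate, relaxed molecules of the two sides at ωB97M-V/def2-TZVP//B3LYP-D3(BJ)/def2-SVP in the gas phase for the trifluoromethoxy member, -16.4 kcal/mol, is lower than that for the cyanomethyl member, -11.7 kcal/mol.

A second look at the two barriers: the barrier in electronic energy above the reactant at its lowest located minimum at B3LYP-D3(BJ)/def2-SVP in the gas phase for the cyanomethyl member, 40.3 kcal/mol, is lower than that for the trifluoromethoxy member, 43.1 kcal/mol.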